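What could the forecaster see? It could see the structures and the bonds that change, along with the level, the medium and the question. It could see no number of the calculation. I start where it started. I write the step down: `C[c:2]1[n:8][n:1][cH:3][n:5][n:11]1.CC(=O)N(C)[C:4](C)=[CH2:7]>>CC(=O)N(C)[C@:4]1(C)[C@@:2]2(C)[N:8]=[N:1][C@H:3]([N:5]=[N:11]2)[CH2:7]1`.

As drawn, from left to right, this step is a Diels-Alder reaction of an azine with an alkene. Partner A is `C[c:2]1[n:8][n:1][cH:3][n:5][n:11]1`, which bears N1, C2, C3, N5, N8 and N11, and partner B is `[CH2:7]=[C:4](C)N(C)C(C)=O`, which bears C4 and C7.

I read the ring first. It has six atoms, four nitrogens and two carbons. C2 bears a methyl group. C3 bears a hydrogen. The two carbons are linked through N8 and N1 on one side and through N11 and N5 on the other. Now partner B. C4 bears a methyl group and the amide nitrogen. That nitrogen bears a methyl group and an acetyl group. C7 is a bare methylene end. Two bonds must form: C2-C4 and C3-C7. C4-C7 drops to a single bond. N8-N1 rises to a double bond, and N11-N5 rises to a double bond as well.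

The forecaster reasoned that the nitrogen-rich ring would accept electrons and that partner B would donate them. It reasoned that the amide nitrogen would push density onto C7. It expected the acetyl group to temper that donation. The forecaster thought C7 should be the nucleophilic end. C3 should be the more exposed and more electrophilic ring carbon. So C3-C7 was expected to be the shorter forming bond. C2-C4 would join a methyl-bearing ring carbon to a carbon with a methyl group and the amide nitrogen, so the forecaster expected a long separation there. The forecaster guessed a length for each of the two bonds. The forecaster judged that the new quaternary centre at C4 would add to the barrier. It concluded that the pairing would be reactive but not extremely fast, and it guessed a barrier to match. It expected the transition state to sit roughly midway along the path.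

Now the calculation, and I take the geometry first. The saddle point carries a single imaginary frequency of 422i cm-1. I go to the substituted side. The optimised structure has C2-C4 at 2.64 Å at the transition state. The forecast of 2.60 Å for C2-C4 came out 0.04 Å too short, which counts as a hit. Then the methylene side. Here the structure has C3-C7 at 1.89 Å. The forecast of 2.12 Å for C3-C7 came out 0.23 Å too long. For scale, the path ends with C2-C4 at 1.61 Å at the product end of the path and C3-C7 at 1.55 Å.

Next I want the price of reaching this geometry. Barriers are counted from the separated molecules; unless something else is named they are given in free energy (low modes after Grimme, 1 M), in the gas phase, at M06-2X/def2-TZVP//B3LYP-D3(BJ)/def2-SVP. I split the climb into its parts. The 21.1 kcal/mol of electronic energy to distort partner A, the 14.7 kcal/mol of electronic energy to distort partner B and the electronic interaction energy of -25.6 kcal/mol between them add up to the barrier of 10.2 kcal/mol in electronic energy above the separated molecules at B3LYP-D3(BJ)/def2-SVP in the gas phase. The electronic distortion energy of partner B at B3LYP-D3(BJ)/def2-SVP in the gas phase, 14.7 kcal/mol, is smaller than that of partner A, 21.1 kcal/mol. Now I move to free energy. The calculation arrives at a barrier in free energy (low modes after Grimme, 1 M) above the separated molecules at M06-2X/def2-TZVP//B3LYP-D3(BJ)/def2-SVP in the gas phase that comes to 32.7 kcal/mol. The blind forecast of 24.0 kcal/mol for the barrier in free energy (low modes after Grimme, 1 M) above the separated molecules at M06-2X/def2-TZVP//B3LYP-D3(BJ)/def2-SVP in the gas phase came out 8.7 kcal/mol too low. I look at the step as a whole. Here the calculation has a reaction energy in free energy (low modes after Grimme, 1 M) between the separate, relaxed molecules of the two sides at M06-2X/def2-TZVP//B3LYP-D3(BJ)/def2-SVP in the gas phase that comes to 5.0 kcal/mol.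

One question is left. The bond orders are of Wiberg's kind, in the IAO basis and the charges are IAO charges, at B3LYP-D3(BJ)/def2-SVP. How far along is the saddle point? The forming bonds show a C2-C4 bond order of 0.16 at the transition state and a C3-C7 bond order of 0.54. In the ring I find an N8-N1 bond order of 1.58 and an N11-N5 bond order of 1.54. Partner B has a C4-C7 bond order of 1.35. I put the forming bonds on a scale from reactant to product. C2-C4 stands at 18% of its change in bond order. C3-C7 stands at 56% of its change in bond order. On average the two forming bonds stand at 37% of their change in bond order. The blind forecast that the transition state would be central does not hold: this is an early transition state.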